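What does it cost to take acetic acid out of this molecule in a single step?

The step as drawn, with labels on the reacting atoms, is `NN(C(=O)c1c(cccc1)O)[CH2:2][C@H:1]([O:4][C:7](=[O:6])C)COc1ccccc1>>[O:4]=[C:7](C)[OH:6].c1ccc(cc1)OC/[CH:1]=[CH:2]\N(N)C(c1c(cccc1)O)=O`. As drawn, the step is a loss of acetic acid from an acetate.

Which bonds have to change? Two bonds break, O4-C1 and C2-H2, and one forms, O6-H2. In the drawing, C7-O6 falls to a single bond, C7-O4 becomes double, and C1-C2 becomes double.

What sits on the reacting atoms? C7 carries a methyl group and the two oxygens O4 and O6. C1 carries O4, one hydrogen and a phenoxymethyl group. C2 carries H2, a second hydrogen and a nitrogen, and that nitrogen bears an amino group and a benzoyl group whose ring has a hydroxyl group ortho to the carbonyl. The atom that receives H2 is O6, an oxygen of the same acetate group that leaves C1, and no other molecule takes part.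

Throughout, the bond orders are Wiberg's, taken from GFN2-xTB. How long are the reacting bonds at the transition state, and what are their bond orders?

The two bonds that break show O4-C1 of length 1.43 Å in the path's first minimum and a C2-H2 distance of 1.09 Å at the start of the path. The O6-H2 bond of acetic acid shows an O6-H2 separation of 1.00 Å at the product end of the path. Set beside these, the three reacting bonds show 1.25 Å for O6-H2 and 1.91 Å for O4-C1 and 1.36 Å for C2-H2 at the transition state. The same three bonds carry a bond order of 0.40 for O6-H2, a bond order of 0.40 for O4-C1 and a bond order of 0.41 for C2-H2. Around C7, the two carbon-oxygen bonds carry a bond order of 1.43 for C7-O6 and a bond order of 1.45 for C7-O4. The link between C1 and C2 shows a bond order of 1.32 for C1-C2.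

What is the barrier, then, and where does the step finish? For the energies, the measure is gas-phase free energy (low modes after Grimme, at 298 K and 1 atm), from the minimum on the reactant side. A neural network potential named OrbMol v2 provided both energies and geometries. The potential was fitted to ωB97M-V with def2-TZVPD. A small network trained on like steps at the potential's target DFT level corrected each electronic energy. The calculation finds a barrier of 46.2 kcal/mol. The computed balance of the step is an energy change of 5.0 kcal/mol, from one end of the path to the other, the products staying together as one complex. The barrier rests on one initial conformer. A hydrogen bond that is not drawn joins the former H2 to a nitrogen at the end. The correction enters the electronic energy only, and the thermal terms are the potential's own.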